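`CN(C)C(=O)c1cccc([C:7]2=[CH:4][C:9](=[O:5])[C:8](=[O:6])[O:10]2)c1`

Start with what you can read off around the reacting atoms. C7 carries a benzene ring, and that benzene ring bears a dimethylamide group in the meta position. C4 carries one hydrogen. C9 and C8 are neighbouring carbonyl carbons, with O5 on C9 and O6 on C8. Written out with its labels, the reaction is `CN(C)C(=O)c1cccc([C:7]2=[CH:4][C:9](=[O:5])[C:8](=[O:6])[O:10]2)c1>>CN(C)C(=O)c1cccc([C:7]([CH:4]=[C:9]=[O:5])=[O:10])c1.[C-:8]#[O+:6]`. As drawn, from left to right, this step is a loss of carbon monoxide from a furan-2,3-dione to an alpha-oxoketene.

What does the reactant's ring look like? You have a five-membered ring of C7, C4, C9, C8 and O10. C7 and C4 share its carbon-carbon double bond, and O10 links C7 to C8. The dimethylamide group and the benzene ring lie outside this ring, and you can see that none of their bonds changes as drawn.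

Which bonds must break? Two: O10-C8 and C8-C9. Both are ring bonds and both end at C8, so C8 is cut out with O6 still attached, and the ring is gone. What becomes of C8? It now bears O6 alone, and C8-O6 rises to a triple bond: that pair is the carbon monoxide.

And the open chain? O10 remains on C7, and O10-C7 rises to a double bond, which makes C7 a ketone carbon between the benzene ring and C4. C4-C7 drops to a single bond. C9-C4 rises to a double bond, so C9 now bears two double bonds, one to C4 and one to O5: that is the new ketene end. C4 still carries its hydrogen.

Both barriers count from the reactant at its lowest located minimum, at B3LYP-D3(BJ)/def2-SVP in the gas phase, with geometries and harmonic frequencies of that level; in this class one molecule passes through the saddle point. Vibrations keep half a quantum each even at absolute zero: the zero-point energy; its change on the way to the saddle point goes into the barrier. 28.2 kcal/mol in electronic energy, 25.5 kcal/mol with zero-point energy: a correction of -2.7 kcal/mol. 313 reactions of the class are counted: their median correction is -2.8 kcal/mol, and four of five run from -3.0 kcal/mol to -2.5 kcal/mol. Among these reactions a correction of -2.8 kcal/mol brought the electronic barrier to the one with zero-point energy, within a margin of 0.3 kcal/mol, in at least four cases in five. What the median correction gives here, 25.4 kcal/mol, misses the computed 25.5 kcal/mol by 0.1 kcal/mol: inside the margin.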